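The bonds to be made and changed carry the labels of the reaction `ClC=[C:3]=[O:2].O=[C:8]=[CH:6]Br>>O=[C:8]1[O:2]/[C:3](=C/Cl)[C@@H:6]1Br`: C6-C3 and C8-O2 form, while C6-C8 and C3-O2 each drop to a single bond. The step drawn here, read from left to right, is a [2+2] cycloaddition of two ketenes to a 4-alkylidene beta-lactone (the diketene type). One molecule is chloroketene, a cumulene in which C3 stands between O2 and a carbon bearing one chlorine and one hydrogen. The other is bromoketene, in which C8 stands between a carbonyl oxygen and C6, and C6 carries one bromine and one hydrogen. Chloroketene enters through its carbon-oxygen double bond, C3-O2, and bromoketene through its carbon-carbon double bond, C6-C8. The remaining double bond of each molecule stays as drawn: the one from C3 to the chlorine-bearing carbon and the carbonyl double bond on C8. Between the molecules, the substituted end of the bromoketene double bond, C6, meets the central carbon of chloroketene, C3, and the oxygen of chloroketene, O2, meets the central carbon of bromoketene, C8. No bond breaks outright, and the product holds every atom of both molecules. New in the product is a four-membered lactone ring running C3, O2, C8, C6: C8 now bears the ring oxygen O2 beside its carbonyl oxygen, C3 carries the exocyclic double bond to the chlorine-bearing carbon, and C6, with its bromine and hydrogen, is a stereocentre. The geometries come from B3LYP-D3(BJ)/def2-SVP; the barriers, electronic energies in the gas phase, count from the separated molecules. From B3LYP-D3(BJ)/def2-SVP to B3LYP-D3(BJ)/def2-TZVP this step's barrier goes from 14.1 kcal/mol to 15.4 kcal/mol: by +1.3 kcal/mol. The 266 steps of its class computed alike show +2.5 kcal/mol in the median for that change, eight of ten between +1.2 kcal/mol and +3.4 kcal/mol: this step lies inside that span. Add the class's median to a barrier at B3LYP-D3(BJ)/def2-SVP: in eight of ten or more of these steps the sum lay within 1.3 kcal/mol of the barrier at B3LYP-D3(BJ)/def2-TZVP; on a next step of the class allow for as much. On this step itself 14.1 kcal/mol with the median added gives 16.6 kcal/mol, 1.2 kcal/mol from the 15.4 kcal/mol at B3LYP-D3(BJ)/def2-TZVP: within that allowance.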